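`C[CH:1](/[N:7]=C\[C:2](O)=[O:5])[CH3:8]`

Six atoms make up the ring in which the bonds change at the saddle point: C1, C8, H8, O5, C2 and N7. In the reactant `C[CH:1](/[N:7]=C\[C:2](O)=[O:5])[CH3:8]` these atoms already lie along one chain. N7 carries the isopropyl carbon C1, and C8 is one of the methyl carbons on C1 and holds H8. On the other side of N7 stands the imine carbon, and that carbon is bonded to C2, the carbon of the acid group, whose carbonyl oxygen is O5.

Reading round the ring gives the changes. C8-H8 breaks and O5-H8 forms, so the hydrogen passes from the methyl carbon to the carbonyl oxygen. C1-N7 breaks, which frees the three-carbon unit from nitrogen, and C1-C8 rises to a double bond. This fragment leaves as `C=CC`. C2-O5 drops to a single bond, and C2-N7 forms. N7, the imine carbon and C2 are then joined in a small cycle of three members, and C2 bears two hydroxyl groups in `OC1(O)C=N1`. Two bonds form and two bonds break in the same step, and one molecule becomes two.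

The saddle point and the minima on both sides of it were optimised once, at B3LYP-D3(BJ)/def2-SVP in the gas phase; each other level is a single point on those structures. How high is the barrier of this step at the geometry's own level? What do the other three levels give for it, and by how much does each differ from the first? What is the energy of the two products against the reactant?

A convention is needed here: what follows is electronic energy at B3LYP-D3(BJ)/def2-SVP in the gas phase wherever nothing else is named, with each barrier counted from the minimum at the reactant end of the path. For the barrier, keeping the structures of the saddle point and of the minima on both sides as B3LYP-D3(BJ)/def2-SVP gave them, the barrier in electronic energy above the minimum at the reactant end of the path in the gas phase is 84.7 kcal/mol at B3LYP-D3(BJ)/def2-SVP, 84.8 kcal/mol at B3LYP/def2-SVP, 88.9 kcal/mol at M06-2X/def2-TZVP and 89.0 kcal/mol at ωB97M-V/def2-TZVP.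

The reaction energies come next, in the same order of levels. At the geometry's own level the calculation yields a reaction energy in electronic energy between the minima at the two ends of the path at B3LYP-D3(BJ)/def2-SVP in the gas phase that comes to 60.5 kcal/mol. With the dispersion term left out there is a reaction energy in electronic energy between the minima at the two ends of the path at B3LYP/def2-SVP//B3LYP-D3(BJ)/def2-SVP in the gas phase that comes to 58.7 kcal/mol. The third level has a reaction energy in electronic energy between the minima at the two ends of the path at M06-2X/def2-TZVP//B3LYP-D3(BJ)/def2-SVP in the gas phase that comes to 52.1 kcal/mol, and the fourth has a reaction energy in electronic energy between the minima at the two ends of the path at ωB97M-V/def2-TZVP//B3LYP-D3(BJ)/def2-SVP in the gas phase that comes to 54.8 kcal/mol.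

There remain the shifts of the barrier against the level of the geometry. In electronic energy in the gas phase, the change from B3LYP-D3(BJ)/def2-SVP to B3LYP/def2-SVP//B3LYP-D3(BJ)/def2-SVP moves the barrier, counted from the minimum at the reactant end of the path, by 0.1 kcal/mol, which counts as about the same. In electronic energy in the gas phase, the change from B3LYP-D3(BJ)/def2-SVP to M06-2X/def2-TZVP//B3LYP-D3(BJ)/def2-SVP raises the barrier, counted from the minimum at the reactant end of the path, by 4.2 kcal/mol. In electronic energy in the gas phase, the change from B3LYP-D3(BJ)/def2-SVP to ωB97M-V/def2-TZVP//B3LYP-D3(BJ)/def2-SVP raises the barrier, counted from the minimum at the reactant end of the path, by 4.3 kcal/mol.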